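`CC(C)(C)[C:3](=[CH2:9])[CH2:2][N+:1](C)(C)[O-:8]`

Start with the reactant. N1 carries a formal positive charge, two methyl groups and O8, which carries a formal negative charge. N1 is also bonded to the methylene carbon C2, and C2 to C3. C3 bears a tert-butyl group and a double bond to the methylene end C9. The five atoms O8, N1, C2, C3 and C9 thus form one chain, with O8 and C9 at its ends. The reaction as drawn is `CC(C)(C)[C:3](=[CH2:9])[CH2:2][N+:1](C)(C)[O-:8]>>CC(C)(C)[C:3]([CH2:9][O:8][N:1](C)C)=[CH2:2]`.

Which bonds must change between the two sides? C9-O8 forms and C2-N1 breaks. C3-C2 rises to a double bond, and C9-C3 drops to a single bond. In the product, O8 is bonded to both C9 and N1, N1 keeps its two methyl groups, and neither O8 nor N1 carries a formal charge. C3 keeps the tert-butyl group. As drawn, from left to right, this step is a [2,3]-Meisenheimer rearrangement of an allylic amine oxide.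

Where do the geometries come from? The saddle point and the minima on both sides were optimised at B3LYP-D3(BJ)/def2-SVP in the gas phase. Two further levels, M06-2X/def2-TZVP and PBE0-D3(BJ)/def2-SVP, enter as single points on those geometries.

What does each of these two single points do to the barrier of this step, and by how much? The level is B3LYP-D3(BJ)/def2-SVP in the gas phase and the energies are given in electronic energy, unless something else is named; a barrier is counted from the reactant at its lowest located minimum. The calculation finds that in electronic energy in the gas phase, the change from B3LYP-D3(BJ)/def2-SVP to M06-2X/def2-TZVP//B3LYP-D3(BJ)/def2-SVP raises the barrier, counted from the reactant at its lowest located minimum, by 11.2 kcal/mol. As computed, in electronic energy in the gas phase, the change from B3LYP-D3(BJ)/def2-SVP to PBE0-D3(BJ)/def2-SVP//B3LYP-D3(BJ)/def2-SVP raises the barrier, counted from the reactant at its lowest located minimum, by 2.8 kcal/mol.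

How high, then, is the saddle point of this step at each of the three levels? In the calculation, on the geometries optimised at B3LYP-D3(BJ)/def2-SVP, the saddle point's and those of the minima on both sides, the barrier in electronic energy above the reactant at its lowest located minimum in the gas phase comes to 14.3 kcal/mol at B3LYP-D3(BJ)/def2-SVP, 25.5 kcal/mol at M06-2X/def2-TZVP and 17.1 kcal/mol at PBE0-D3(BJ)/def2-SVP.

What remains open is the energy between the two sides, the amine oxide and its product, each taken as a separate, relaxed molecule. How large is it at each level? The computed result for this step is a -14.8 kcal/mol reaction energy in electronic energy between the separate, relaxed molecules of the two sides at B3LYP-D3(BJ)/def2-SVP in the gas phase. Next comes a -12.0 kcal/mol reaction energy in electronic energy between the separate, relaxed molecules of the two sides at M06-2X/def2-TZVP//B3LYP-D3(BJ)/def2-SVP in the gas phase. The last figure is a -14.4 kcal/mol reaction energy in electronic energy between the separate, relaxed molecules of the two sides at PBE0-D3(BJ)/def2-SVP//B3LYP-D3(BJ)/def2-SVP in the gas phase.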